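In `COC(=O)[c:4]1[n:6][cH:2][cH:3][n:8][n:10]1.C[C:9](CO)=[CH2:11]>>COC(=O)[C@@:4]12[N:6]=[CH:2][C@@H:3]([N:8]=[N:10]1)[C@@:9](C)(CO)[CH2:11]2`, C4-C11 and C3-C9 have to be made, but which bonds are lost, and what is each molecule?

As drawn, from left to right, this step is a Diels-Alder reaction of an azine with an alkene. The azine is `COC(=O)[c:4]1[n:6][cH:2][cH:3][n:8][n:10]1`, a six-membered ring of three carbons and three nitrogens; going round it, the atoms run C4, N6, C2, C3, N8, N10, and N10 is bonded back to C4. C4 carries a methyl ester group and C3 carries one hydrogen. The alkene is `[CH2:11]=[C:9](C)CO`, with C11 as its methylene end and C9 bearing a methyl group and a hydroxymethyl group. The two new bonds link the ester-bearing ring carbon C4 to the methylene end C11, and the ring carbon C3 to the substituted alkene carbon C9. No atom leaves either molecule, so what disappears is multiple bonding and no atom is cut loose. C11-C9 drops to a single bond. In the former ring, C4-N10, C4-N6, N8-C3 and C2-C3 each drop to a single bond. N10-N8 rises to a double bond, and N6-C2 rises to a double bond as well. The product is `COC(=O)[C@@:4]12[CH2:11][C@:9](C)(CO)[C@@H:3]([CH:2]=[N:6]1)[N:8]=[N:10]2`, a bicyclic compound with C4 and C3 as its bridgeheads. Three bridges of two atoms each connect them: N6 and C2, N10 and N8, C11 and C9. C4 has as neighbours the ester carbon, N6, N10 and C11, while C3 has its hydrogen, C2, N8 and C9.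

A reaction energy is the difference between the separate, relaxed molecules of the two sides; the energies are electronic, in the gas phase; the geometries come from B3LYP-D3(BJ)/def2-SVP and stay the same at both levels. From B3LYP-D3(BJ)/def2-SVP to B3LYP-D3(BJ)/def2-TZVP this step's reaction energy goes from -17.7 kcal/mol to -10.6 kcal/mol, a shift of +7.1 kcal/mol. Over 586 counted steps of this class, the median shift is +6.0 kcal/mol and eight of ten fall between +5.1 kcal/mol and +7.5 kcal/mol; this step is among those counted and lies inside that span. For a further step of this class, the estimate of the reaction energy at B3LYP-D3(BJ)/def2-TZVP is the value at B3LYP-D3(BJ)/def2-SVP plus 6.0 kcal/mol, usually to within 1.5 kcal/mol (how far that span reaches from its median); the margin tells how well the one level can stand in for the other in this class, not how accurate either is. This step by the rule: -17.7 kcal/mol plus 6.0 kcal/mol comes to -11.7 kcal/mol; the calculation at B3LYP-D3(BJ)/def2-TZVP has -10.6 kcal/mol, 1.1 kcal/mol away, inside the margin.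

How often such an estimate holds was counted on some computed cases of the class; for further cases it may hold less often.

For steps of this kind the more reliable ωB97M-V/def2-TZVP puts the reaction energy about 10 kcal/mol lower than B3LYP-D3(BJ)/def2-TZVP does, which would make it about -21 kcal/mol for this step.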